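Start with what you can read off the drawing: `C[Se:9]c1cccc(Cl)c1.C1CC1[C:8](=[O:7])[O:5][OH:2]>>C[Se@:9](c1cccc(Cl)c1)=[O:2].C1CC1[C:8]([OH:7])=[O:5]`. On the left of the arrow, Se9 carries a methyl group and a benzene ring with a chlorine on it. In its partner, C8 carries a cyclopropyl group, O7 is doubly bonded to C8, and O5 links C8 to O2, which holds H2.

The step drawn here, read from left to right, is an oxidation of a selenide to the selenoxide by a peracid.

Now compare the two sides of the arrow. Se9-O2 forms and H2-O7 forms, while O2-H2 breaks and O2-O5 breaks. So two bonds form and two break: O2 leaves O5 for Se9, and H2 leaves O2 for O7. In the acid on the right, O5-C8 rises to a double bond and C8-O7 drops to a single bond. Notice that O2 stands in three of the four bonds that form or break, and H2 in two of them. What the drawing leaves open is how the energy runs and in what sequence the bonds change, so we turn to the calculation.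

Two conventions for everything that comes now. Unless something else is named, an energy here is an electronic energy at B3LYP-D3(BJ)/def2-SVP in the gas phase and a barrier is counted from the complex of the two partners. Also, by bond order is meant the Wiberg bond order in the IAO basis.

Where on the path does the transition state lie? 38% of the stretch of the path in which the bonds change lies before the transition state. How high is it? The calculation finds a 14.6 kcal/mol barrier in electronic energy above the complex of the two partners at B3LYP-D3(BJ)/def2-SVP in the gas phase. Right beside it stands a 22.7 kcal/mol barrier in electronic energy above the complex of the two partners at ωB97M-V/def2-TZVP//B3LYP-D3(BJ)/def2-SVP in the gas phase. How far have the four bonds got at that saddle point? The four forming and breaking bonds have made 24% of their change in bond order at the transition state, on average: by that measure (under 40% early, over 60% late) it is early; where it lies on the way, in per cent of the stretch, is another measure. Which has come further there, O2-O5 or H2-O7? At the transition state, H2-O7 is less advanced than O2-O5.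

Now put your eye on Se9, O2, O5, H2 and O7. 38% of the way along the stretch of the path in which the bonds change, the electronic energy at B3LYP-D3(BJ)/def2-SVP in the gas phase lies 14.6 kcal/mol above the complex of the two partners; Se9-O2 measures 2.29 Å (bond order 0.41), H2-O7 measures 1.70 Å (0.12), O2-H2 measures 1.00 Å (0.74), O2-O5 measures 1.79 Å (0.55).

You have four bonds in view: Se9-O2, H2-O7, O2-H2 and O2-O5. Do they change together or one after the other? Along the path H2-O7 lags behind Se9-O2, and along the path O2-O5 changes before O2-H2. Along the path H2-O7 and O2-H2 change together. The path has a single stage.

Now look again at H2, and at O2-O5. 77% of the way along the stretch of the path in which the bonds change, the electronic energy at B3LYP-D3(BJ)/def2-SVP in the gas phase lies 8.5 kcal/mol above the complex of the two partners; Se9-O2 measures 1.91 Å (bond order 0.81), H2-O7 measures 1.59 Å (0.21), O2-H2 measures 1.06 Å (0.64), O2-O5 measures 2.19 Å (0.17).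

The point at 77% of that stretch is not the path's end: its energy stands 41.1 kcal/mol above the minimum at the product end of the path. The step as a whole comes out with a -32.6 kcal/mol reaction energy in electronic energy between the minima at the two ends of the path at B3LYP-D3(BJ)/def2-SVP in the gas phase.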